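The 2-chlorophenyl member is drawn as `C/[N+:1]([O-:4])=[CH:5]/c1ccccc1Cl.C[C:7]#[CH:3]>>C[N:1]1[O:4][CH:3]=[C:7](C)[C@H:5]1c1ccccc1Cl`, and the cyclopropyl member as `C/[N+:1]([O-:4])=[CH:5]/C1CC1.C[C:7]#[CH:3]>>C[N:1]1[O:4][CH:3]=[C:7](C)[C@@H:5]1C1CC1`. The two reactions shown share their class: either one, taken from left to right as drawn, is a 1,3-dipolar cycloaddition of a nitrone to an alkyne.

One group is exchanged between the two structures: the substituent on C5 is a 2-chlorophenyl ring in the 2-chlorophenyl member and a cyclopropyl ring in the cyclopropyl member. The left-hand side of each reaction holds two molecules. One is the nitrone, with a methyl group on N1, a double bond between N1 and C5, and O4 attached to N1; N1 carries a positive formal charge and O4 a negative one. The other is the alkyne, with a triple bond between C7 and C3, a methyl group on C7 and a hydrogen on C3. The right-hand side holds one molecule without formal charges, built on a five-membered ring of N1, O4, C3, C7 and C5. Two bonds form, C5-C7 and O4-C3. The C5-N1 bond drops to a single bond, and the C7-C3 bond drops to a double bond. On each side the exchanged group stands directly on C5, an atom whose bonds change: in the nitrone this carbon is doubly bonded to N1, and in the ring it is joined to N1 and C7. In the 2-chlorophenyl member, the chlorine stands on the ring carbon adjacent to the one bonded to C5.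

For both members the reaction energy is taken between the separate, relaxed molecules of the two sides, right-hand side less left-hand side; reactants and products keep the structures optimised at B3LYP-D3(BJ)/def2-SVP, at whichever level their energy is computed; lower means more negative or less positive, and a lower member is named only where the two differ by more than 1.0 kcal/mol; gas phase and electronic energy are common to the four reaction energies. The reaction energies at B3LYP-D3(BJ)/def2-SVP are -43.4 kcal/mol (the 2-chlorophenyl member) and -47.1 kcal/mol (the cyclopropyl member); the two differ by 3.7 kcal/mol, with the cyclopropyl member the lower. The 2-chlorophenyl member's reaction energy at B3LYP-D3(BJ)/def2-TZVP amounts to -35.8 kcal/mol, the cyclopropyl member's to -38.6 kcal/mol; the cyclopropyl member's reaction energy is the lower of the two, by 2.8 kcal/mol. The difference, the cyclopropyl member's reaction energy less the 2-chlorophenyl member's, is itself a reaction energy: that of a formal exchange, the cyclopropyl member's reaction run forwards and the 2-chlorophenyl member's run backwards. The 2-chlorophenyl member's reaction energy shifts by +7.6 kcal/mol between B3LYP-D3(BJ)/def2-SVP and B3LYP-D3(BJ)/def2-TZVP; the cyclopropyl member's shifts by +8.5 kcal/mol; the difference was -3.7 kcal/mol and becomes -2.8 kcal/mol: a change of 0.9 kcal/mol. Within the class (301 counted pairs from 307 reactions), the median shift of a reaction energy is 7.6 kcal/mol in size, the median change of a difference 0.6 kcal/mol; eight in ten differences change by 1.0 kcal/mol or less; ranking is possible at B3LYP-D3(BJ)/def2-SVP for 193 pairs: at B3LYP-D3(BJ)/def2-TZVP the ranking comes out the same in 177, opposite in none, too close to call in 16; this pair is part of that count. Given a further pair from this class, the difference at B3LYP-D3(BJ)/def2-SVP is kept as the estimate at B3LYP-D3(BJ)/def2-TZVP, with 1.0 kcal/mol either way covering eight cases out of ten; of the 193 ranked pairs the ranking survives in 177; for a single reaction energy the median shift is 7.6 kcal/mol, two times the difference's 0.6 kcal/mol or more; whether either level is right in itself, these counts do not say. In this pair the difference changes by 0.9 kcal/mol, within the rule's 1.0 kcal/mol; the ranking is the same both times: the cyclopropyl member lies lower at B3LYP-D3(BJ)/def2-SVP and at B3LYP-D3(BJ)/def2-TZVP.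

How often such an estimate holds was counted on some computed cases of the class; for further cases it may hold less often.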